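`CC(C)[C@H:8](CC#N)[C:2](=O)[CH:9]=[N+:1]=[N-:7]`

Start with what sits around the reacting atoms. C8 is a stereocentre carrying one hydrogen, an isopropyl group, a cyanomethyl arm and the carbonyl carbon C2. C2 holds the carbonyl oxygen and, on its other side, C9. C9 carries one hydrogen and the diazo unit, with N1 bonded to it and N7 at the outer end. N1 bears the formal positive charge and N7 the formal negative one. C8 is bonded to C2 and has no bond to C9, so the two are one atom apart, with C2 between them.

Written out with labels, the step is `CC(C)[C@H:8](CC#N)[C:2](=O)[CH:9]=[N+:1]=[N-:7]>>CC(C)[C@H:8](CC#N)[CH:9]=[C:2]=O.[N:1]#[N:7]`.

As drawn, from left to right, this step is a Wolff rearrangement.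

Reading across the arrow, C8 leaves C2 and ends up on C9: the C8-C9 bond forms and C8-C2 breaks. C9-N1 breaks as well, and N1 and N7 leave as `N#N`, joined by a triple bond as drawn. The carbon product is `CC(C)[C@@H:8]([CH:9]=[C:2]=O)CC#N`, in which C2-C9 is drawn as a double bond and C2 keeps its oxygen. C8 takes its hydrogen, its isopropyl group and its cyanomethyl arm along. No bond in the isopropyl group or the cyanomethyl arm changes, and the cyano group stays as drawn. So two of the bonds break and one forms, and the drawing settles that much.

The drawing leaves several things open. How high is the barrier? Where along the path does the transition state lie? How many stages does the path have? And do the bonds change together or one after the other?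

Two conventions are needed to follow the path. For what comes next, energies are given in electronic energy at B3LYP-D3(BJ)/def2-SVP in the gas phase, unless something else is named, and a barrier is counted from the minimum at the reactant end of the path. The bond orders are of Wiberg's kind, in the IAO basis.

Watch C8 and N1 around C9: at 2% of the stretch of the path in which the bonds change the electronic energy at B3LYP-D3(BJ)/def2-SVP in the gas phase is 17.6 kcal/mol above the minimum at the reactant end of the path, with C8-C9 at 2.54 Å (bond order 0.01), C8-C2 at 1.55 Å (0.93), C9-N1 at 1.52 Å (1.11).

The next thing to look for is the top of the path. Where on this stretch does it stand? The transition state comes at 37% of the stretch of the path in which the bonds change. Judged by how far the bond changes have come, the transition state is early. And how high is it? The molecule has to cross a barrier in electronic energy above the minimum at the reactant end of the path at B3LYP-D3(BJ)/def2-SVP in the gas phase that comes to 42.7 kcal/mol. Beside it stands a barrier in electronic energy above the minimum at the reactant end of the path at ωB97M-V/def2-TZVP//B3LYP-D3(BJ)/def2-SVP in the gas phase that comes to 33.0 kcal/mol.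

Is there a stop anywhere on the way, a place where the molecule rests between one bond change and the next? The path has a single stage.

That leaves the question of sequence, and the bond to C9 from nitrogen is the one to compare with the two bonds at C8. Along the path C9-N1 changes before C8-C9, and along the path C8-C2 lags behind C9-N1. Each of the three bonds that break or form can also be given its own mark on the stretch. C9-N1 is half changed at 17% of the stretch of the path in which the bonds change, C8-C9 is half changed at 64% of that stretch, and C8-C2 is half changed at 60% of that stretch. At the saddle point, the same comparison can be made. At the transition state, C8-C9 is less advanced than C9-N1, and at the transition state, C8-C2 is less advanced than C9-N1.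

Past the top, the atoms around C8 deserve another look. C8 has two partners to compare, C2 and C9, and N1 is the third thing to check: at 74% of the stretch of the path in which the bonds change the electronic energy at B3LYP-D3(BJ)/def2-SVP in the gas phase is 25.1 kcal/mol above the minimum at the reactant end of the path, with C8-C9 at 1.86 Å (bond order 0.63), C8-C2 at 1.95 Å (0.27), C9-N1 at 2.69 Å (0.01).

At 74% of that stretch the path is not yet at its end: the energy there lies 47.6 kcal/mol above the minimum at the product end of the path. Over the whole step the calculation gives a reaction energy in electronic energy between the minima at the two ends of the path at B3LYP-D3(BJ)/def2-SVP in the gas phase that comes to -22.5 kcal/mol. This step's reaction energy is better taken from ωB97M-V/def2-TZVP, which on the same geometries gives -32.9 kcal/mol.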